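Which bonds are made and broken in `C[S@:7](=[O:4])[C:5]1(CC#N)CCCCC[CH2:3]1>>C[S:7][OH:4].N#CC[C:5]1=[CH:3]CCCCC1`, and what correction and what margin belong to the barrier of this step?

The step drawn here, read from left to right, is a sulfoxide syn elimination.

H3-O4 forms, while H3-C3 and C5-S7 break, all in the same step, and one molecule gives two. The reactant is built on a saturated seven-membered carbon ring. C5 is a ring carbon without hydrogen, and its four neighbours are S7, the carbon of a cyanomethyl group, C3 and a ring methylene carbon. S7 is a stereocentre that bears a methyl group, the doubly bonded O4 and C5. C3 is a ring methylene carbon next to C5, and H3 is one of its two hydrogens. H3 passes from C3 to O4, and C5-S7 breaks to release the sulfur fragment from the ring. In the sulfur product, S7 bears the methyl group and a single bond to O4, and O4 bears the former H3. The other product is a seven-membered carbon ring with one double bond. C3-C5 rises to that double bond, C5 now bears the cyanomethyl group, and C3 bears one hydrogen.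

Both barriers count from the reactant at its lowest located minimum, at B3LYP-D3(BJ)/def2-SVP, with geometries and harmonic frequencies of that level, as an ideal gas at 298.15 K and 1 atm; in this class one molecule passes through the saddle point. From electronic to Gibbs free energy a barrier adds three changes: zero-point energy, thermal enthalpy, and entropy times minus the temperature. -4.0 kcal/mol: that is the correction of this step, whose barrier is 19.9 kcal/mol in electronic energy and 15.9 kcal/mol in free energy. A lone molecule gives up neither its translation nor much of its rotation on the way up, so the entropy term stays small: -0.3 kcal/mol. -4.1 kcal/mol is the median correction over 127 of the class's steps, and -5.0 kcal/mol to -3.4 kcal/mol holds four in five of them; the step told here lies inside that range. Take 4.1 kcal/mol off a further step's electronic barrier to estimate its barrier in free energy; of the class's counted steps at least four in five lay within the margin, 0.9 kcal/mol. Here: 15.8 kcal/mol with the median correction, 15.9 kcal/mol by the calculation: 0.1 kcal/mol apart, inside the margin. This step's electronic barrier is better taken from ωB97M-V/def2-TZVP, which on the same geometries gives 31.3 kcal/mol.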